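Which bonds have to be made and which broken in `CC(=O)[C:1]#[N+:5][O-:8].C[CH:7]=[CH2:9]>>CC(=O)[C:1]1=[N:5][O:8][CH2:9][C@H:7]1C`? As drawn, from left to right, this step is a 1,3-dipolar cycloaddition of a nitrile oxide to an alkene. Two new bonds form, C1-C7 and O8-C9. And what breaks? Nothing comes apart completely as drawn, and every atom of both molecules ends up in the one product. C1-N5 drops to a double bond, and C7-C9 drops to a single bond. N5-O8 is drawn as a single bond on both sides of the arrow.

Now take each molecule in turn. What do you see in the nitrile oxide? Its carbon C1 carries an acetyl group on one side and is triply bonded to N5 on the other. N5 bears the formal positive charge, and O8, at the end of the chain, bears the formal negative charge. So you have three atoms in a row, C1, N5 and O8, and the two ends of that row are the atoms that take up the new bonds. And the other molecule? It is propene. Its double bond joins C7, which carries the methyl group and one hydrogen, to C9, a methylene end with two hydrogens. Which end meets which? You can read that off the labels: C1 bonds to C7, the carbon with the methyl group, and O8 bonds to the methylene end C9. At the saddle point the reacting atoms C1, N5, O8, C9 and C7 form a ring of five atoms. What is new in the product? A five-membered ring, with the formal charges gone from N5 and O8 and a stereocentre at C7, which bears the methyl group and one hydrogen.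

Geometries from B3LYP-D3(BJ)/def2-SVP; on them electronic energies in the gas phase, barriers from the separated molecules. -6.3 kcal/mol: by so much this step's barrier moves from B3LYP/def2-SVP, 12.8 kcal/mol, to B3LYP-D3(BJ)/def2-SVP, 6.5 kcal/mol. Among the 1,453 steps of its class computed alike the median move is -7.7 kcal/mol; between -9.1 kcal/mol and -6.3 kcal/mol lie eight of ten: this step lies at the upper edge of that span. A next step of this class computed alike: its barrier at B3LYP/def2-SVP plus the class's median, give or take 1.4 kcal/mol, is what to expect at B3LYP-D3(BJ)/def2-SVP: it held in eight of ten or more of these steps. On this step itself 12.8 kcal/mol with the median added gives 5.1 kcal/mol, 1.4 kcal/mol from the 6.5 kcal/mol at B3LYP-D3(BJ)/def2-SVP: within that allowance.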